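`Br/[CH:2]=[CH:3]/[CH:4]=[CH2:8].Fc1ccc(C[CH:6]=[O:9])cc1`

Let me start with one spot in one molecule: the group on C2, the carbon at one end of a chain of four carbons. Six groups are tried there: bromo, chloro, hydrogen, nitro, trifluoromethyl and methyl. Here is the bromo member as drawn, with labels on the reacting atoms: `Br/[CH:2]=[CH:3]/[CH:4]=[CH2:8].Fc1ccc(C[CH:6]=[O:9])cc1>>Fc1ccc(C[C@@H:6]2[CH2:8][CH:4]=[CH:3][C@H:2](Br)[O:9]2)cc1`.

What do the six share? Each has a diene whose chain runs C2, C3, C4, C8, and each meets the same aldehyde, `[O:9]=[CH:6]Cc1ccc(F)cc1`, with C6 as its carbonyl carbon and O9 as its carbonyl oxygen. Two bonds form: C8-C6 and C2-O9. You can see that each end of the chain takes up one atom of the carbonyl group. Read on in the drawing: C6-O9 drops to a single bond, C3-C2 drops to a single bond, C8-C4 drops to a single bond, and C4-C3 rises to a double bond. At the transition state the reacting atoms form a ring of six atoms. The bromo product, `Fc1ccc(C[C@@H]2CC=C[C@H](Br)O2)cc1`, holds a ring of six atoms as well: one oxygen and five carbons.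

Now, what differs? Only the diene, and there only the group on C2. Where does that group sit relative to the reacting atoms? Right on one of them: C2 is the carbon that takes up O9. At the other end of the chain, C8 carries no group in any member, and C3 and C4 stand between the two ends. You can follow the group into the product too. In the nitro product, `O=[N+]([O-])[C@@H:2]1[CH:3]=[CH:4][CH2:8][C@H:6](Cc2ccc(F)cc2)[O:9]1`, the nitro group is still on C2, and C2 now stands between O9 and C3.

Sort the six by the atom that C2 holds. In the hydrogen member, `[CH2:8]=[CH:4][CH:3]=[CH2:2]`, C2 is a methylene end. In the bromo member, `[CH2:8]=[CH:4]/[CH:3]=[CH:2]/Br`, and the chloro member, `[CH2:8]=[CH:4]/[CH:3]=[CH:2]/Cl`, a halogen atom sits directly on C2. In the methyl member, `[CH2:8]=[CH:4]/[CH:3]=[CH:2]/C`, and the trifluoromethyl member, `[CH2:8]=[CH:4]/[CH:3]=[CH:2]/C(F)(F)F`, a carbon sits there, and in the second of these that carbon carries three fluorines. In the nitro member, `[CH2:8]=[CH:4]/[CH:3]=[CH:2]/[N+](=O)[O-]`, C2 holds a nitrogen, and the nitrogen carries two oxygens. The ring size and the two new bonds stay the same across these groupings. The questions for today are plain. How high is each barrier? And which other quantity changes from member to member along with it?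

Before any energy appears, here is how to read them: unless the sentence names something else, read every energy as electronic energy at ωB97M-V/def2-TZVP on geometries from B3LYP-D3(BJ)/def2-SVP in the gas phase and every barrier as measured from the separated molecules.

How high, then? In the calculation, the lowest barrier in electronic energy above the separated molecules at ωB97M-V/def2-TZVP//B3LYP-D3(BJ)/def2-SVP in the gas phase in the series is 20.6 kcal/mol, for the methyl member. Turn to the bromo and chloro members: the barrier in electronic energy above the separated molecules at ωB97M-V/def2-TZVP//B3LYP-D3(BJ)/def2-SVP in the gas phase for the bromo member, 22.8 kcal/mol, and that for the chloro member, 22.5 kcal/mol, are about the same. Then there is a 24.4 kcal/mol barrier in electronic energy above the separated molecules at ωB97M-V/def2-TZVP//B3LYP-D3(BJ)/def2-SVP in the gas phase for the hydrogen member. The nitro and trifluoromethyl members stand side by side: the barrier in electronic energy above the separated molecules at ωB97M-V/def2-TZVP//B3LYP-D3(BJ)/def2-SVP in the gas phase for the nitro member, 25.6 kcal/mol, and that for the trifluoromethyl member, 25.2 kcal/mol, are about the same. The computed series covers a range of 5.0 kcal/mol between the lowest and the highest value of the barrier in electronic energy above the separated molecules at ωB97M-V/def2-TZVP//B3LYP-D3(BJ)/def2-SVP in the gas phase in the series.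

We now go from energies to atoms, and that needs one more convention: the charges are IAO charges and the bond orders are of Wiberg's kind, in the IAO basis, at B3LYP-D3(BJ)/def2-SVP.

Take one quantity at a time. What charge does C2 carry at the start? Look at the reactant end of the path, with the two molecules still apart. In rising order of the charge on C2 at the reactant end of the path: the hydrogen member, -0.27 e; the bromo member, -0.19 e, and the trifluoromethyl member, -0.19 e, about the same; the chloro member, -0.14 e; the nitro member, -0.10 e, and the methyl member, -0.08 e, about the same. Now lay that beside the barriers you have just heard. Across the series the barrier in electronic energy above the separated molecules at ωB97M-V/def2-TZVP//B3LYP-D3(BJ)/def2-SVP in the gas phase shows no usable straight-line relation with the charge on C2 at the reactant end of the path.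

So leave the reactants and move along the path. Where does the transition state stand between reactants and product? Take the members in pairs. The transition state of the chloro member is early, and the transition state of the bromo member is early. The transition state of the hydrogen member is central, and the transition state of the methyl member is central. The transition state of the nitro member is central, and the transition state of the trifluoromethyl member is central.

You have two new bonds at each of these structures. Which of them has come further? Begin with the bromo and chloro members again. At the transition state of the bromo member, C8-C6 is further along than C2-O9, and at the transition state of the chloro member, C8-C6 is further along than C2-O9. Now the nitro and methyl members. C8-C6 is further along than C2-O9 at the transition state of the nitro member, and at the transition state of the methyl member, C2-O9 is less advanced than C8-C6. For the hydrogen and trifluoromethyl members, look at the distances themselves. The optimised structures have C8-C6 at 2.02 Å and C2-O9 at 2.06 Å at the transition state of the hydrogen member, and C8-C6 at 2.01 Å and C2-O9 at 2.05 Å at the transition state of the trifluoromethyl member.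

Now take one length for all six, the one at the carbon that holds the group. How long is C2-O9 in each member? In rising order of the length of C2-O9 at the transition state: the nitro member, 2.04 Å, and the trifluoromethyl member, 2.05 Å, and the hydrogen member, 2.06 Å, about the same; the methyl member, 2.12 Å, and the bromo member, 2.15 Å, and the chloro member, 2.15 Å, about the same.

Does that distance at the transition state go along with the barrier?

Among the six members, in every pair that differs in both, the lower barrier in electronic energy above the separated molecules at ωB97M-V/def2-TZVP//B3LYP-D3(BJ)/def2-SVP in the gas phase goes with the longer C2-O9 distance at the transition state; in three further pairs the barrier differs though that distance does not.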